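What lay before the forecaster was a pair of drawn structures, the list of bonds that change, the shape label of the saddle point, and the level and medium of the calculation. What it did not have was any energy, any length, any bond order. The whole step is `Cl[c:4]1o[cH:3][cH:6][cH:9]1.COC(=O)[CH:7]=[CH2:8]>>COC(=O)[C@H:7]1[C@H:3]2O[C@:4](Cl)([CH:9]=[CH:6]2)[CH2:8]1`. For the naming that is used from here on, partner A is `Cl[c:4]1[cH:9][cH:6][cH:3]o1`, which bears C3, C4, C6 and C9, and partner B is `[CH2:8]=[CH:7]C(=O)OC`, which bears C7 and C8. Read off the drawings, C4 carries the chlorine and stands next to the ring oxygen, and C3 stands on the other side of that oxygen and bears a hydrogen. C7 bears the ester group, and C8 is the methylene end of the alkene. Two bonds form, C4-C8 and C3-C7, and with them a new ring closes in which the former ring oxygen bridges C3 and C4. In the drawn product C9-C6 rises to a double bond, while C4-C9, C6-C3 and C8-C7 each appear as single bonds. The reacting atoms form a ring of six atoms at the transition state, which is labelled exo, with the ester carbonyl group s-cis to the reacting C8-C7 double bond.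

From this material the forecaster reasoned toward four quantities. It reasoned that the ester group would make the methylene end the most electrophilic and the least encumbered site of the alkene. The bond to that carbon should therefore be the closer contact at the saddle point. The forecaster thought that the other new bond would stay longer because its alkene carbon carries the ester group, where a building charge would be best stabilised while that bond is still long. The forecaster argued that the quaternary centre arising at the chlorinated carbon would keep the difference between the two lengths within bounds. On the energy, the forecaster reasoned that the five-membered ring would be a reluctant four-carbon component because it has stabilisation to give up. It expected only limited energy release from the step, and it expected the barrier to be set accordingly. The saddle point should, in the forecaster's view, stand midway along the path.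

The geometry comes before the energy. The optimised saddle point has C4-C8 at 2.00 Å at the transition state. On this contact, the forecast of 2.15 Å for C4-C8 was 0.15 Å too long, which counts as a hit. The second new bond appears in the same structure as C3-C7 at 2.28 Å. The forecast of 2.40 Å for C3-C7 was 0.12 Å too long, which counts as a hit. For reference, the path ends with C4-C8 at 1.56 Å at the product end of the path and C3-C7 at 1.58 Å.

How far the bonding has come is a separate question from distance, and it needs a definition: by bond order is meant the Wiberg bond order in the IAO basis, by charge the IAO charge, at B3LYP-D3(BJ)/def2-SVP. In these terms C4-C8 has made 52% of its change in bond order at the transition state, and C3-C7 has made 36% of its change in bond order. The ring and alkene bonds that only change order are found as C9-C6 with a bond order of 1.57, C4-C9 with a bond order of 1.22 and C6-C3 with a bond order of 1.30. The former alkene bond is found as C8-C7 with a bond order of 1.40. As a single figure for the forming pair, on average the two forming bonds stand at 44% of their change in bond order. Regarding the place of the saddle point on the path, the blind forecast that the transition state would be central holds: this is a central transition state. It may be added that along the path the bonds change in one stage.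

There remains the energy, and a convention has to be fixed for it: barriers are counted from the separated molecules; unless something else is named they are given in electronic energy, in the gas phase, at ωB97M-V/def2-TZVP//B3LYP-D3(BJ)/def2-SVP. The geometry level itself yields a barrier of 15.1 kcal/mol in electronic energy above the separated molecules at B3LYP-D3(BJ)/def2-SVP in the gas phase. That figure can be taken apart into the contributions of the two partners and their contact. The 22.4 kcal/mol of electronic energy to distort partner A, the 11.1 kcal/mol of electronic energy to distort partner B and the electronic interaction energy of -18.4 kcal/mol between them add up to the barrier of 15.1 kcal/mol in electronic energy above the separated molecules at B3LYP-D3(BJ)/def2-SVP in the gas phase. Across the whole step the calculation finds a reaction energy in electronic energy between the separate, relaxed molecules of the two sides at ωB97M-V/def2-TZVP//B3LYP-D3(BJ)/def2-SVP in the gas phase that comes to -17.2 kcal/mol. The climb to the saddle point comes out as a barrier of 18.7 kcal/mol in electronic energy above the separated molecules at ωB97M-V/def2-TZVP//B3LYP-D3(BJ)/def2-SVP in the gas phase. Set against this value, the blind forecast of 18.0 kcal/mol for the barrier in electronic energy above the separated molecules at ωB97M-V/def2-TZVP//B3LYP-D3(BJ)/def2-SVP in the gas phase was 0.7 kcal/mol too low, which counts as a hit.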